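The reactant `C[C:2]1=[C:7](c2ccco2)[C:3](=[O:5])[C:4](=[O:6])[O:10]1` is a five-membered ring with one oxygen in it. A methyl group sits on C2 and a furyl group on C7, and these two carbons share the ring double bond. Next to C7 stands C3, which carries the carbonyl oxygen O5. C3 is bonded to C4, which carries the carbonyl oxygen O6, and O10 closes the ring between C4 and C2. Two bonds break in this step, O10-C4 and C4-C3, and C4 leaves with O6 as carbon monoxide, `[C-:4]#[O+:6]`. C4-O6 rises to the triple bond drawn for that small molecule. The open chain that stays behind is `C[C:2](=[O:10])[C:7](=[C:3]=[O:5])c1ccco1`. In it, O10-C2 rises to a double bond, C7-C2 drops to a single bond and C3-C7 rises to a double bond, which gives an acetyl group on C7 and a ketene unit running through C3 to O5.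

How high is the saddle point between these structures? From which minimum is that height counted, and what do other methods give on the same geometries? To fix the convention, energies are given in electronic energy at ωB97M-V/def2-TZVP//B3LYP-D3(BJ)/def2-SVP in the gas phase, unless something else is named, and a barrier is counted from the reactant at its lowest located minimum. For the loss of carbon monoxide from this ring, the calculation finds a 31.6 kcal/mol barrier in electronic energy above the reactant at its lowest located minimum at ωB97M-V/def2-TZVP//B3LYP-D3(BJ)/def2-SVP in the gas phase.

The reactant is one molecule, and the count begins from that molecule. The path has a starting point of its own as well, the minimum at its reactant end. Counted from there, the step shows a 31.6 kcal/mol barrier in electronic energy above the minimum at the reactant end of the path at ωB97M-V/def2-TZVP//B3LYP-D3(BJ)/def2-SVP in the gas phase.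

The next question concerns the method, with the geometries held as they are. On the geometries optimised at B3LYP-D3(BJ)/def2-SVP, the saddle point's and those of the minima on both sides, the barrier in electronic energy above the reactant at its lowest located minimum in the gas phase comes to 34.2 kcal/mol at B3LYP-D3(BJ)/def2-SVP, 31.7 kcal/mol at M06-2X/6-311+G(d,p), 33.2 kcal/mol at M06-2X/def2-TZVP, 40.7 kcal/mol at PBE0-D3(BJ)/def2-SVP and 31.6 kcal/mol at ωB97M-V/def2-TZVP. How far does each single-point result stand from the number of the method that produced the geometries? Taking the methods in turn, set against B3LYP-D3(BJ)/def2-SVP, M06-2X/6-311+G(d,p)//B3LYP-D3(BJ)/def2-SVP lowers the barrier, counted from the reactant at its lowest located minimum, by 2.4 kcal/mol, both in electronic energy in the gas phase. Next, set against B3LYP-D3(BJ)/def2-SVP, M06-2X/def2-TZVP//B3LYP-D3(BJ)/def2-SVP moves the barrier, counted from the reactant at its lowest located minimum, by 1.0 kcal/mol, which counts as about the same, both in electronic energy in the gas phase. Finally, set against B3LYP-D3(BJ)/def2-SVP, PBE0-D3(BJ)/def2-SVP//B3LYP-D3(BJ)/def2-SVP raises the barrier, counted from the reactant at its lowest located minimum, by 6.6 kcal/mol, both in electronic energy in the gas phase.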